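A: The forecaster saw the two drawn structures, `[CH2:8]=[C:1](/[CH:5]=[CH:6]\[CH3:9])c1ccccn1` and `C=C/C=C(\C)c1ccccn1`, the list of bonds that change, the level and the medium. It saw no energy, no length and no bond order.

B: What do the drawings say by themselves?

A: H9 leaves the methyl carbon C9 and ends on the methylene carbon C8. H9-C9 breaks and H9-C8 forms. Between the two ends lies the chain of C6, C5 and C1, and the pyridyl ring stands on C1 on both sides of the arrow.

B: How did it get from there to a barrier?

A: The forecaster reasoned that a migrating hydrogen must give up a strong bond to carbon, and that the chain would have to curl round to bring its two ends within reach. It expected a costly step on those grounds. The forecaster thought the pyridyl group should help the transition state somewhat, so that the barrier would come out a little under that of the unsubstituted parent.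

B: And the geometry?

A: It expected both partial bonds to H9 to be stretched beyond an ordinary bond of carbon to hydrogen. The forecaster judged that the step should release only a small amount of heat, so the transition state should be central. It guessed that the breaking bond would be slightly the shorter of the two.

B: Then take the lengths one at a time. Where does the new bond stand?

A: The optimised saddle point has H9-C8 at 1.43 Å at the transition state. The forecast of 1.43 Å for H9-C8 came out exactly right, which counts as a hit.

B: The old bond?

A: It starts with H9-C9 at 1.10 Å at the reactant end of the path, and the saddle point shows H9-C9 at 1.42 Å at the transition state. For this bond, the forecast of 1.40 Å for H9-C9 came out 0.02 Å too short, which counts as a hit.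

B: Lengths are one measure of progress. What about bond orders?

A: A word on terms: by bond order is meant the Wiberg bond order in the IAO basis, by charge the IAO charge, at B3LYP-D3(BJ)/def2-SVP. On that measure H9-C8 has covered 48% of the way to its product bond order at the transition state, and H9-C9 has covered 51% of the way to its product bond order. The carbon chain at that point carries a bond order of 1.36 for C9-C6, a bond order of 1.50 for C6-C5 and a bond order of 1.38 for C5-C1.

B: Where on the path does that put the saddle point?

A: The blind forecast that the transition state would be central holds: this is a central transition state.

B: Now the energies. Under which convention?

A: For the energies, what follows is enthalpy at ωB97M-V/def2-TZVP on geometries from B3LYP-D3(BJ)/def2-SVP in the gas phase wherever nothing else is named, with each barrier counted from the reactant at its lowest located minimum. The two sides are linked by a reaction energy in enthalpy between the separate, relaxed molecules of the two sides at ωB97M-V/def2-TZVP//B3LYP-D3(BJ)/def2-SVP in the gas phase that comes to -2.5 kcal/mol.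

B: How high is the climb?

A: The geometry level itself gives a barrier of 29.6 kcal/mol in enthalpy above the reactant at its lowest located minimum at B3LYP-D3(BJ)/def2-SVP in the gas phase. On the same structures the calculation arrives at a barrier of 34.5 kcal/mol in enthalpy above the reactant at its lowest located minimum at ωB97M-V/def2-TZVP//B3LYP-D3(BJ)/def2-SVP in the gas phase. Set against that figure, the blind forecast of 34.0 kcal/mol for the barrier in enthalpy above the reactant at its lowest located minimum at ωB97M-V/def2-TZVP//B3LYP-D3(BJ)/def2-SVP in the gas phase came out 0.5 kcal/mol too low, which counts as a hit.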